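What bonds change in the rearrangement `CO[C:7](=[CH2:3])[CH2:2][CH2:1][C:5](c1ccccc1)=[CH2:9]>>CO[C:7]([CH2:3][CH2:9][C:5](c1ccccc1)=[CH2:1])=[CH2:2]`, and how high is its barrier?

The bonds change in a ring of six reacting atoms: at the saddle point C3, C7, C2, C1, C5 and C9 close on themselves in a boat shape. In the reactant as drawn, these six carbons stand in a row in an open chain. C3 is a methylene end, joined by a double bond to C7. C7 carries the methoxy group through its oxygen and is joined by a single bond to C2. C2 and C1 are two methylene carbons linked by a single bond. C1 is joined by a single bond to C5, which carries the phenyl group, and C5 is joined by a double bond to C9, the other methylene end. So the reactant has two carbon-carbon double bonds in its chain, with two methylene carbons between them.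

C3 and C9 are the atoms that meet. C3-C9 forms, and this new bond joins the two methylene ends. C2-C1 breaks, and this is the single bond in the middle of the chain. C7-C2 rises to a double bond, and C1-C5 rises to a double bond. C3-C7 drops to a single bond, and C5-C9 drops to a single bond. One bond forms, one breaks and four change order, all in the same step.

In the product C7 still carries the methoxy group and C5 still carries the phenyl group, but C2 and C1 are now the methylene ends, while C3 and C9 are the two methylene carbons in the middle. Strip the labels and the two sides of the arrow are one and the same compound. The step exchanges the roles of the pair C2 and C1 and the pair C3 and C9. What remains is the height of the step.

Each number in a solvent rests on single points at the gas-phase geometries, in electronic energy at B3LYP-D3(BJ)/def2-SVP, and is set against the gas phase; the barrier is counted from the minimum at the reactant end of the path; up to 0.5 kcal/mol counts as about the same. For this rearrangement the calculation gives a barrier of 38.5 kcal/mol in the gas phase. Acetonitrile leaves the barrier unchanged to the tenth of a kcal/mol in the conductor-like model and lowers it by 0.1 kcal/mol in SMD: both count as about the same as in the gas phase. Toluene leaves the barrier unchanged to the tenth of a kcal/mol in the conductor-like model and lowers it by 0.1 kcal/mol in SMD: both count as about the same as in the gas phase. In the conductor-like model the barrier comes out about the same in acetonitrile and in toluene: 0.0 kcal/mol apart. Charges are IAO charges. The labelled atoms are the carbons C3, C7, C2, C1, C5 and C9 of the chain as drawn, and at them C3-C9 forms, C2-C1 breaks, C7-C2 and C1-C5 rise to double bonds, and C3-C7 and C5-C9 drop to single bonds. At the transition state the labelled atoms bear about as much charge, signs aside, as at the reactant end of the path. Take 100 steps computed alike whose labelled atoms bear about as much charge, signs aside, at the transition state: acetonitrile in the conductor-like model lowers the barrier in 55 of them, leaves it about the same in 33 and raises it in 12; this step is among the 33 with about the same barrier; in SMD acetonitrile leaves this step's barrier about the same.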